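`[CH2:4]=[NH+:7][CH2-:9].CC[C:6]#[CH:1]>>CC[C:6]1=[CH:1][CH2:4][NH:7][CH2:9]1`

`[CH2:4]=[NH+:7][CH2-:9].COc1ccc([C:6]#[CH:1])cc1>>COc1ccc([C:6]2=[CH:1][CH2:4][NH:7][CH2:9]2)cc1`

One class holds both reactions shown: taken from left to right as drawn, either one is a 1,3-dipolar cycloaddition of an azomethine ylide to an alkyne.

Both reactions have the same azomethine ylide on the left-hand side: the methylene carbon C4 is double-bonded to N7, which carries a hydrogen and a positive charge, and N7 is joined to C9, a methylene carbon with a negative charge. Beside it stands an alkyne, which in the ethyl member and the 4-methoxyphenyl member alike has the triple bond C1-C6, with a hydrogen on C1. The right-hand side of each reaction is one uncharged molecule with a five-membered ring of C6, C1, C4, N7 and C9. Two bonds form, C4-C1 and C9-C6. C4-N7 drops to a single bond, and C1-C6 is a double bond on the right-hand side. No bond is gone outright: both of those pairs of atoms stay joined. The one group changed is the group on C6. In the ethyl member it is an ethyl group; in the 4-methoxyphenyl member it is a benzene ring bound through one ring carbon, with the methoxy group on the ring carbon opposite. On both sides of each reaction this group sits directly on C6, an atom whose bonds change: on the left-hand side C6 is an alkyne carbon, and on the right-hand side a ring carbon.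

The same structures, those optimised in the gas phase, are used in both media; a reaction energy is, for both members, the difference between the separate, relaxed molecules of the two sides, left-hand side subtracted from right-hand side; lower means more negative or less positive, and a lower member is named only where the two differ by more than 1.0 kcal/mol; the level B3LYP-D3(BJ)/def2-SVP and electronic energy are common to the four reaction energies.

In the gas phase the reaction energy of the ethyl member is -82.4 kcal/mol and that of the 4-methoxyphenyl member -82.8 kcal/mol, 0.4 kcal/mol from each other: no lower member is named.

In a conductor-like polarizable continuum model of acetonitrile the ethyl member shows a reaction energy of -78.7 kcal/mol, the 4-methoxyphenyl member one of -79.8 kcal/mol; the two differ by 1.1 kcal/mol, with the 4-methoxyphenyl member the lower.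

On paper, the 4-methoxyphenyl member's reaction forwards and the ethyl member's backwards add up to an exchange, whose energy is the 4-methoxyphenyl member's reaction energy less the ethyl member's.

On going from the gas phase to the conductor-like model of acetonitrile the reaction energy of the ethyl member shifts by +3.7 kcal/mol, the one of the 4-methoxyphenyl member by +3.0 kcal/mol; that takes the difference from -0.4 kcal/mol to -1.1 kcal/mol: a change of 0.7 kcal/mol.

The count for this class covers 545 pairs built from 374 reactions: signs aside, the median is 4.2 kcal/mol for a reaction energy's shift and 0.8 kcal/mol for a difference's change, and 1.5 kcal/mol bounds the change in eight pairs out of ten; for the 468 pairs that can be ranked in the gas phase, the ranking in the conductor-like model of acetonitrile is the same in 444, reversed in none and too close to call in 24; the pairs counted for the class include this pair.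

If a pair is a new one of this class, take the difference as it stands in the gas phase and use that value in the conductor-like model of acetonitrile: eight pairs out of ten stay within 1.5 kcal/mol; in 444 of the 468 ranked pairs the lower member stays the same; a difference changes by 0.8 kcal/mol in the median, a reaction energy on its own shifts by 4.2 kcal/mol: at least twice as much; the accuracy of the continuum model is not what these counts test.

In this pair the difference changes by 0.7 kcal/mol, within the rule's 1.5 kcal/mol; no ranking can be given in the gas phase; in the conductor-like model of acetonitrile the 4-methoxyphenyl member is the lower.

How often such an estimate holds was counted on some computed cases of the class; for further cases it may hold less often.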